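`CCOC(=O)[C:2]#[N+:6][S-:3].CC(C)(C)[C:5]#[CH:8]`

Note to self: what "the barrier" means, worked through on one step. Start with the drawing. In the first partner C2 carries the ethyl ester group and is triply bonded to N6, which holds the formal plus charge; N6 is bonded to S3, which holds the formal minus charge. In the second partner C5 carries the tert-butyl group, and C8 is the terminal carbon with its hydrogen. The step as drawn: `CCOC(=O)[C:2]#[N+:6][S-:3].CC(C)(C)[C:5]#[CH:8]>>CCOC(=O)[c:2]1[n:6][s:3][c:5](C(C)(C)C)[cH:8]1`

As drawn, from left to right, this step is a 1,3-dipolar cycloaddition of a nitrile sulfide to an alkyne.

Two bonds form, C2-C8 and S3-C5. The ester-bearing carbon therefore joins the carbon with the hydrogen, and sulfur joins the carbon with the tert-butyl group. The product is a five-membered ring.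

Open points: how high is the saddle point between these two ends? Which kind of energy is that figure in? From which zero is it counted? Does the figure move when either choice changes?

Ground rules for everything below: unless something else is named, an energy here is an electronic energy at ωB97M-V/def2-TZVP on geometries from B3LYP-D3(BJ)/def2-SVP in the gas phase, and a barrier is counted from the separated molecules. Bare electronic energy comes first, and the saddle point carries an 8.4 kcal/mol barrier in electronic energy above the separated molecules at ωB97M-V/def2-TZVP//B3LYP-D3(BJ)/def2-SVP in the gas phase.

Now the kinds of energy, one at a time. With zero-point energy included, the calculation has an 8.9 kcal/mol barrier in electronic energy with zero-point energy above the separated molecules at ωB97M-V/def2-TZVP//B3LYP-D3(BJ)/def2-SVP in the gas phase. Enthalpy comes with an 8.8 kcal/mol barrier in enthalpy above the separated molecules at ωB97M-V/def2-TZVP//B3LYP-D3(BJ)/def2-SVP in the gas phase. The next kind is free energy, and the harmonic treatment shows a 20.6 kcal/mol barrier in free energy (harmonic, 1 atm) above the separated molecules at ωB97M-V/def2-TZVP//B3LYP-D3(BJ)/def2-SVP in the gas phase. Treating the low modes after Grimme brings a 21.7 kcal/mol barrier in free energy (low modes after Grimme, 1 atm) above the separated molecules at ωB97M-V/def2-TZVP//B3LYP-D3(BJ)/def2-SVP in the gas phase.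

A standard state is the reference pressure or concentration to which the free energy of each species is referred. Switching that reference, the harmonic treatment shows an 18.7 kcal/mol barrier in free energy (harmonic, 1 M) above the separated molecules at ωB97M-V/def2-TZVP//B3LYP-D3(BJ)/def2-SVP in the gas phase. With the low modes after Grimme, the same switch brings a 19.8 kcal/mol barrier in free energy (low modes after Grimme, 1 M) above the separated molecules at ωB97M-V/def2-TZVP//B3LYP-D3(BJ)/def2-SVP in the gas phase.

Next question: from where is the count made? How far apart do the two zeros lie? Counted from the complex of the two partners the barrier in electronic energy at B3LYP-D3(BJ)/def2-SVP in the gas phase is 6.6 kcal/mol higher than counted from the separated molecules. Keep basis-set superposition in mind: with a double-zeta basis, partners that sit close use each other's basis functions, so the complex and the saddle point both come out a few kcal/mol too low relative to the separated molecules.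

Now back to the barrier itself. Electronic energy gives a 12.3 kcal/mol barrier in electronic energy above the complex of the two partners at ωB97M-V/def2-TZVP//B3LYP-D3(BJ)/def2-SVP in the gas phase. Enthalpy from that zero gives an 11.3 kcal/mol barrier in enthalpy above the complex of the two partners at ωB97M-V/def2-TZVP//B3LYP-D3(BJ)/def2-SVP in the gas phase. The free energy from that zero comes to a 13.6 kcal/mol barrier in free energy (low modes after Grimme, 1 M) above the complex of the two partners at ωB97M-V/def2-TZVP//B3LYP-D3(BJ)/def2-SVP in the gas phase.

Last, where the step leads. The step has a reaction energy in electronic energy between the minima at the two ends of the path at B3LYP-D3(BJ)/def2-SVP in the gas phase that comes to -79.2 kcal/mol. It also has a reaction energy in electronic energy between the minima at the two ends of the path at ωB97M-V/def2-TZVP//B3LYP-D3(BJ)/def2-SVP in the gas phase that comes to -88.9 kcal/mol.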